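What barrier and what transition state does the step `C=[C:3]1[O:4][C:1](=O)[C@:6]1(C)c1ccco1>>C=[C:3]=[O:4].C[C:6](c1ccco1)=[C:1]=O` have?

The forecaster reasoned that the groups on the ring should decide which bond runs ahead. The ring has four atoms: C3, O4, C1 and C6. C1 carries the carbonyl oxygen, C3 carries the exocyclic methylene, and C6 carries a methyl group and a furan ring. C6-C3 and C1-O4 are the two bonds that break. O4-C3 and C6-C1 remain, each inside one product: the parent ketene on one side, and on the other a ketene with the methyl group and the furan ring on C6.

If C6-C3 stretched first, the forecaster expected positive charge to gather at C6, where the furan ring and the methyl group could support it. Negative charge should then sit on the unit made of C3, O4 and the methylene carbon. The forecaster held that stretching C1-O4 first would instead leave a positive carbon at C1 with no comparable support, which is probably mistaken, since that acylium carbon would be stabilised by a lone pair of its carbonyl oxygen. The forecaster therefore expected C6-C3 to be the more stretched bond at the transition state, and it expected C1-O4 to remain close to an intact bond.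

For the barrier, the forecaster argued that breaking two sigma bonds would be repaid only in part by the two new pi bonds. It reasoned that the furyl group should ease the climb by supporting the developing charge and the conjugated ketene. The entropy of fragmentation should also lower the free-energy barrier, and the forecaster expected a value below that of unsubstituted cases. Both bonds should be appreciably stretched with neither severed, and the product pi bonds should be only partly formed, so the forecaster concluded that the transition state would be central.

As drawn, from left to right, this step is a [2+2] cycloreversion of a 4-alkylidene beta-lactone to two ketenes.

The energies come next. Unless something else is named, an energy here is a free energy (harmonic, 1 M) at PBE0-D3(BJ)/def2-SVP on geometries from B3LYP-D3(BJ)/def2-SVP in the gas phase, and a barrier is counted from the reactant at its lowest located minimum. For the step as a whole, the calculation gives a reaction energy in free energy (harmonic, 1 M) between the separate, relaxed molecules of the two sides at PBE0-D3(BJ)/def2-SVP//B3LYP-D3(BJ)/def2-SVP in the gas phase that comes to 17.7 kcal/mol. For the crossing itself, the computed path has a barrier in free energy (harmonic, 1 M) above the reactant at its lowest located minimum at PBE0-D3(BJ)/def2-SVP//B3LYP-D3(BJ)/def2-SVP in the gas phase that comes to 48.8 kcal/mol. The blind forecast of 35.0 kcal/mol for the barrier in free energy (harmonic, 1 M) above the reactant at its lowest located minimum at PBE0-D3(BJ)/def2-SVP//B3LYP-D3(BJ)/def2-SVP in the gas phase came out 13.8 kcal/mol too low.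

Now the geometry of the ring. The optimised structures place C6-C3 at 1.53 Å at the reactant end of the path and C6-C3 at 1.77 Å at the transition state. The forecast of 2.20 Å for C6-C3 came out 0.43 Å too long. Across the ring, the path shows C1-O4 at 1.39 Å at the reactant end of the path and C1-O4 at 2.32 Å at the transition state. The forecast of 1.85 Å for C1-O4 came out 0.47 Å too short.

The motion across the barrier is the next question. The transition state has a single imaginary frequency of 458i cm-1. In that motion, C6-C3 makes up 52% of the stretching of the two breaking bonds in the imaginary mode, and C1-O4 makes up 48% of the stretching of the two breaking bonds in the imaginary mode. The path runs in one stage.

What remains is the bonding at this point. The bond orders are of Wiberg's kind, in the IAO basis and the charges are IAO charges, at B3LYP-D3(BJ)/def2-SVP. The bond order of C1-O4 at the transition state, 0.15, is smaller than that of C6-C3, 0.57. Within the two departing units, the same geometry has a C6-C1 bond order of 1.17 at the transition state and an O4-C3 bond order of 1.48.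

How far has each breaking bond come? C6-C3 has covered 40% of the way to its product bond order, and C1-O4 has covered 85% of the way to its product bond order. C1-O4 is further along than C6-C3 at the transition state, and along the path C1-O4 changes before C6-C3. On average the two breaking bonds stand at 63% of their change in bond order at the transition state, with a synchronicity of 0.64 at the transition state. The blind forecast that the transition state would be central does not hold: this is a late transition state.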